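`CC(=O)[CH:4]=[N+:5]=[N-:3].C[C:7]([N+](=O)[O-])=[CH2:2]`

Two bonds have to be made in this reaction: C4-C7 forms between the carbon end of the diazo group and the substituted carbon of the alkene, and N3-C2 forms between the terminal nitrogen and the methylene end of the alkene. In the same step, C4-N5 drops to a single bond and C7-C2 drops to a single bond. The whole change is written `CC(=O)[CH:4]=[N+:5]=[N-:3].C[C:7]([N+](=O)[O-])=[CH2:2]>>CC(=O)[C@H:4]1[N:5]=[N:3][CH2:2][C@@:7]1(C)[N+](=O)[O-]`.

The diazo component is diazoacetone, `CC(=O)[CH:4]=[N+:5]=[N-:3]`. Its C4 carries one hydrogen and an acetyl group, whose carbonyl carbon is bonded directly to C4. From C4 the chain runs on to N5, which bears a formal positive charge, and ends at N3, which bears a formal negative charge. The alkene is a propene with a nitro group on its central carbon, `C[C:7]([N+](=O)[O-])=[CH2:2]`. Its C7 carries both the methyl group and the nitro group, and C2 is a bare methylene carbon with two hydrogens. Each reacting carbon of the diazo component and of the alkene can be read off directly: the acetyl group stands on C4, and the methyl and nitro groups stand on C7.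

The product, `CC(=O)[C@H:4]1[N:5]=[N:3][CH2:2][C@@:7]1(C)[N+](=O)[O-]`, is a pyrazoline, a ring of five atoms that runs C4, N5, N3, C2, C7 and back to C4. N5 and N3 are neutral in this ring and are drawn with a double bond between them. The acetyl group stays on C4, next to the ring hydrogen there, and the methyl and nitro groups stay on C7, so the acetyl and nitro groups end up on neighbouring ring carbons. C2 is now a ring methylene between N3 and C7. C4 and C7 are both stereocentres in the product as drawn.

This reaction's class has a card, which rests on 55 reactions of our own computing; each is, as drawn, a 1,3-dipolar cycloaddition of a diazo compound to an alkene, and has a path that joins its two ends; all of them are computed here along the path that bonds the substituted carbon of the alkene to the carbon end of the dipole, pair a diazo compound with a 1,1-disubstituted alkene, and vary in the group on the diazo carbon and in the second group on the carbon that bears a methyl group. At ωB97M-V/def2-TZVP//B3LYP-D3(BJ)/def2-SVP in the gas phase, all energies are electronic; a barrier counts from the separated molecules. On the card the middle eight tenths of the barriers run from 13.5 kcal/mol to 24.3 kcal/mol, around a median of 18.8 kcal/mol. With each member left out in turn, the median of the others misses its barrier by 3.3 kcal/mol on the mean and comes within two kcal/mol for 47% of them. Made without this reaction, the estimate is 19.0 kcal/mol. The barrier from the calculation itself is 17.6 kcal/mol. Against the card's middle eight tenths this barrier lies inside the span. The estimate is 1.4 kcal/mol too high; this miss is smaller than the card's mean error, 3.3 kcal/mol. At the saddle point, C4-C7: between 2.23 Å and 2.31 Å in eight of ten of the card's reactions, 2.27 Å by the card's estimate, 2.25 Å in the calculation; N3-C2: between 2.04 Å and 2.27 Å in eight of ten of the card's reactions, 2.13 Å by the card's estimate, 2.08 Å in the calculation. As judged by how far its bonds have changed, the saddle point is early.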